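Student: What happens to this ring closure when the group on the alkyne is a 2-thienyl ring in one case and a cyclopropyl ring in the other?

Tutor: Start with the drawing. The 2-thienyl case is `CC(C)(C)[C:7]#[N+:2][CH2-:9].c1csc([C:1]#[CH:8])c1>>CC(C)(C)[C:7]1=[N:2][CH2:9][CH:8]=[C:1]1c1cccs1`. One partner is `[CH2-:9][N+:2]#[C:7]C(C)(C)C`, with a tert-butyl group on C7 and a bare methylene end at C9. The other partner is the alkyne `[CH:8]#[C:1]c1cccs1`, whose terminal carbon C8 carries a hydrogen and whose internal carbon C1 carries the thiophene ring. In the other member the alkyne is `[CH:8]#[C:1]C1CC1`, with a cyclopropyl group on C1. The product of the 2-thienyl case is `CC(C)(C)[C:7]1=[N:2][CH2:9][CH:8]=[C:1]1c1cccs1`, which holds a five-membered ring. Two bonds must form, C7-C1 and C9-C8. The one change therefore sits directly on an atom that gains a bond.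

Before any numbers, think through what the structures suggested to the forecaster. The forecaster reasoned that the methylene-bearing partner would be rich in electrons and would feed them into the empty orbital of the alkyne. It expected a group that would lower that orbital or accept density at C1 to lower the barrier. The forecaster thought the 2-thienyl ring would do both through direct conjugation. It reasoned that the cyclopropyl group would be only a weak, indirect donor and would leave the alkyne close to an unactivated one. It expected the 2-thienyl member to have the lower barrier, and it guessed the gap from what replacing an alkyl-like group with a conjugating aryl group would do.

Energies are given in electronic energy at ωB97M-V/def2-TZVP//B3LYP-D3(BJ)/def2-SVP in the gas phase and a barrier is counted from the separated molecules, unless something else is named. As for the order of the two members, the blind forecast that the 2-thienyl member would have the lower barrier holds: the barrier in electronic energy above the separated molecules at ωB97M-V/def2-TZVP//B3LYP-D3(BJ)/def2-SVP in the gas phase for the cyclopropyl member, 8.2 kcal/mol, is higher than that for the 2-thienyl member, 5.9 kcal/mol. The blind forecast of 3.0 kcal/mol for the gap by which the 2-thienyl member would lie below the other, both barriers taken in electronic energy above the separated molecules at ωB97M-V/def2-TZVP//B3LYP-D3(BJ)/def2-SVP in the gas phase, came out 0.7 kcal/mol too large, which counts as a hit. Set side by side, the barrier in electronic energy above the separated molecules at ωB97M-V/def2-TZVP//B3LYP-D3(BJ)/def2-SVP in the gas phase of the 2-thienyl member lies 2.3 kcal/mol below that of the cyclopropyl member.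

Now look inside each transition state. By bond order is meant the Wiberg bond order in the IAO basis, by charge the IAO charge, at B3LYP-D3(BJ)/def2-SVP. The changed group stands on C1. The bond to ask about next is C7-C1. In the optimised structures, C7-C1 at the transition state of the cyclopropyl member, 2.50 Å, is shorter than that bond at the transition state of the 2-thienyl member, 2.59 Å. At the other end of the alkyne stands C9-C8, and here C9-C8 at the transition state of the cyclopropyl member, 2.43 Å, is longer than that bond at the transition state of the 2-thienyl member, 2.38 Å.

Take each member on its own. In the cyclopropyl case, C9-C8 at the transition state of the cyclopropyl member, 2.43 Å, is shorter than C7-C1, 2.50 Å, and C9-C8 and C7-C1 are about equally far along at the transition state of the cyclopropyl member. In the 2-thienyl case, C9-C8 at the transition state of the 2-thienyl member, 2.38 Å, is shorter than C7-C1, 2.59 Å. As for the place on the path, the transition state is early in both members.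

Turn to the atoms. At C8, the carbon that meets C9, the charge on C8 at the transition state of the cyclopropyl member, -0.27 e, is more negative than that at the transition state of the 2-thienyl member, -0.22 e. The two members are about the same in the charge on C9 and the charge on C1, all at the transition state.

The step ends at the product, and the reaction energy in electronic energy between the separate, relaxed molecules of the two sides at ωB97M-V/def2-TZVP//B3LYP-D3(BJ)/def2-SVP in the gas phase for the cyclopropyl member, -94.6 kcal/mol, and that for the 2-thienyl member, -93.9 kcal/mol, are about the same.

And the C7-C1 distance at the transition state: how does it go with the barrier in this pair?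

In this pair the lower barrier in electronic energy above the separated molecules at ωB97M-V/def2-TZVP//B3LYP-D3(BJ)/def2-SVP in the gas phase goes with the longer C7-C1 distance at the transition state.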